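`C[C:7](=[S:5])[O:3][c:9]1ccc(-c2ccccc2Cl)cc1>>C[C:7]([S:5][c:9]1ccc(-c2ccccc2Cl)cc1)=[O:3]`

`C[C:7](=[S:5])[O:3][c:9]1ccc(C2CC2)cc1>>C[C:7]([S:5][c:9]1ccc(C2CC2)cc1)=[O:3]`

As drawn, from left to right, either reaction is a 1,3 shift of an aryl group from oxygen to sulfur in O-aryl thiono compounds.

The single change between the two structures is one group on the aryl ring: the 2-chlorophenyl member carries a 2-chlorophenyl group there, and the cyclopropyl member carries a cyclopropyl group. Each reactant is a thionoacetate ester of a phenol. C7 bears a methyl group, a double bond to S5 and a single bond to O3, and O3 is joined to C9, a carbon of the benzene ring. The same atoms react in both members. The C9-S5 bond forms and the C9-O3 bond breaks, which moves the aryl group from O3 to S5. O3-C7 rises to a double bond, and C7-S5 drops to a single bond. The changed group stands on the ring carbon para to C9. That carbon gains no bond and loses none, and it is not next to any atom that does. In the 2-chlorophenyl member, the group is a second benzene ring, attached through a carbon-carbon bond, with chlorine on a ring carbon next to the point of attachment. In the cyclopropyl member, it is a saturated ring of three carbons. Each product is an aryl thioacetate: C7 bears the methyl group, a double bond to O3 and a single bond to S5, and S5 is joined to C9.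

The numbers compared are barriers at B3LYP-D3(BJ)/def2-SVP in the gas phase; each structure is optimised at B3LYP-D3(BJ)/def2-SVP, and the harmonic frequencies are computed on it at the same level; at 1.0 kcal/mol or less a gap counts as too close to call; the two barriers have the same kind of zero: the reactant at its lowest located minimum; for the free energies every molecule counts as an ideal gas at 1 atm and 298.15 K. In electronic energy the calculation gives 41.7 kcal/mol for the 2-chlorophenyl member and 42.7 kcal/mol for the cyclopropyl member: 1.0 kcal/mol apart, and so too close to call. For the 2-chlorophenyl member the barrier in free energy is 40.5 kcal/mol, for the cyclopropyl member it is 41.6 kcal/mol; the gap is 1.1 kcal/mol, and the lower barrier is the 2-chlorophenyl member's. The barriers move by -1.2 kcal/mol for the 2-chlorophenyl member and by -1.1 kcal/mol for the cyclopropyl member between electronic energy and free energy; the gap, the cyclopropyl member's barrier less the 2-chlorophenyl member's, goes from +1.0 kcal/mol to +1.1 kcal/mol: a move of 0.1 kcal/mol. Across 43 counted pairs of 48 reactions in this class, a barrier's move has a median size of 1.2 kcal/mol, a gap's move one of 0.3 kcal/mol, and eight of ten gaps move by no more than 0.5 kcal/mol; among the 13 pairs with a called gap in electronic energy the order is the same in free energy for 12, the other way round for none and too close to call for 1; this pair is one of those counted. Where a further pair of the class comes in, carry the gap over from electronic energy to free energy unchanged and allow 0.5 kcal/mol, which covers eight cases of ten; against a gap's 0.3 kcal/mol, a barrier's own median move is 1.2 kcal/mol: twice as much or more; these numbers leave aside how near the harmonic treatment comes to the truth. With 0.1 kcal/mol, the move of this pair's gap lies within the allowance of 0.5 kcal/mol; too close to call in electronic energy, the pair's order is called in free energy: the 2-chlorophenyl member has the lower barrier.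

How often such an estimate holds was counted on some computed cases of the class; for further cases it may hold less often.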